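The reactant `CC[N:5](/[CH:9]=[N:4]/COC(C)=O)[C:3](C)=O` carries three groups on N5: an ethyl group, the acetyl group through its carbonyl carbon C3, and the methine carbon C9. C3 also bears a methyl group and the carbonyl oxygen. C9 holds a hydrogen and is joined by a double bond to N4, and N4 bears an acetoxymethyl group whose ester end stands apart from the reacting atoms. The whole reaction as drawn is `CC[N:5](/[CH:9]=[N:4]/COC(C)=O)[C:3](C)=O>>CC/[N:5]=[CH:9]/[N:4](COC(C)=O)[C:3](C)=O`.

The step drawn here, read from left to right, is a 1,3-shift of an acyl group between the two nitrogens of an amidine.

Reading the two sides against each other, C3-N4 forms and C3-N5 breaks. N5-C9 rises to a double bond, and C9-N4 drops to a single bond. The ethyl group stays on N5 and the acetoxymethyl group stays on N4, so the acetyl group is the one group that changes its nitrogen.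

Optimisation at B3LYP-D3(BJ)/def2-SVP located the saddle point and the minima on both sides; each further level is a single point on those structures. Two matters are open. How high is the barrier of this step at the level of the structures, and how far does that number differ at each of the other levels? And what energy separates the two ends of the path, level by level?

Here the level is B3LYP-D3(BJ)/def2-SVP in the gas phase, energies are told in electronic energy and a barrier is measured from the minimum at the reactant end of the path, save where something else is named.

The shifts come first. One further level keeps the functional of the optimisation and takes another basis set: going from B3LYP-D3(BJ)/def2-SVP to B3LYP-D3(BJ)/def2-TZVP//B3LYP-D3(BJ)/def2-SVP, in electronic energy in the gas phase, moves the barrier, counted from the minimum at the reactant end of the path, by 0.2 kcal/mol: the two values count as about the same. Next stands a pair of levels that share a second functional, each with its own basis set. For the first of the pair, going from B3LYP-D3(BJ)/def2-SVP to M06-2X/6-311+G(d,p)//B3LYP-D3(BJ)/def2-SVP, in electronic energy in the gas phase, raises the barrier, counted from the minimum at the reactant end of the path, by 2.6 kcal/mol. For the second, going from B3LYP-D3(BJ)/def2-SVP to M06-2X/def2-TZVP//B3LYP-D3(BJ)/def2-SVP, in electronic energy in the gas phase, raises the barrier, counted from the minimum at the reactant end of the path, by 3.2 kcal/mol. A pair sharing a third functional closes the series. With the first of these, going from B3LYP-D3(BJ)/def2-SVP to ωB97X-D/6-311+G(d,p)//B3LYP-D3(BJ)/def2-SVP, in electronic energy in the gas phase, moves the barrier, counted from the minimum at the reactant end of the path, by 0.3 kcal/mol: the two values count as about the same. With the second, going from B3LYP-D3(BJ)/def2-SVP to ωB97X-D/def2-SVP//B3LYP-D3(BJ)/def2-SVP, in electronic energy in the gas phase, moves the barrier, counted from the minimum at the reactant end of the path, by 0.1 kcal/mol: the two values count as about the same.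

Now the barriers themselves, in the same order of levels, with the level of the optimisation at the head of the series. Level after level on the same structures (the saddle point and the minima on both sides, from B3LYP-D3(BJ)/def2-SVP), the barrier in electronic energy above the minimum at the reactant end of the path in the gas phase reads 35.6 kcal/mol at B3LYP-D3(BJ)/def2-SVP, 35.8 kcal/mol at B3LYP-D3(BJ)/def2-TZVP, 38.2 kcal/mol at M06-2X/6-311+G(d,p), 38.8 kcal/mol at M06-2X/def2-TZVP, 35.9 kcal/mol at ωB97X-D/6-311+G(d,p) and 35.7 kcal/mol at ωB97X-D/def2-SVP.

The two ends of the path remain, taken in that order once more. For this step the calculation has a 0.2 kcal/mol reaction energy at B3LYP-D3(BJ)/def2-SVP in the gas phase, in electronic energy, between the minima at the two ends of the path. Next stands a 0.8 kcal/mol reaction energy at B3LYP-D3(BJ)/def2-TZVP//B3LYP-D3(BJ)/def2-SVP in the gas phase, in electronic energy, between the minima at the two ends of the path. The pair after it shows a 1.0 kcal/mol reaction energy at M06-2X/6-311+G(d,p)//B3LYP-D3(BJ)/def2-SVP in the gas phase, in electronic energy, between the minima at the two ends of the path and a 0.9 kcal/mol reaction energy at M06-2X/def2-TZVP//B3LYP-D3(BJ)/def2-SVP in the gas phase, in electronic energy, between the minima at the two ends of the path. The last pair shows a 0.8 kcal/mol reaction energy at ωB97X-D/6-311+G(d,p)//B3LYP-D3(BJ)/def2-SVP in the gas phase, in electronic energy, between the minima at the two ends of the path and a 0.2 kcal/mol reaction energy at ωB97X-D/def2-SVP//B3LYP-D3(BJ)/def2-SVP in the gas phase, in electronic energy, between the minima at the two ends of the path.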